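Notes to self, azide plus nitroalkene. The azide is `Fc1cccc([N:9]=[N+:1]=[N-:2])c1`. N9 carries the aryl ring, which has a fluorine meta to N9; N1 sits in the middle of the chain of three nitrogens; N2 is the terminal nitrogen and carries nothing. The alkene is `O=[N+]([O-])[C:5]1=[CH:6]CCC1`, a five-membered carbon ring with its double bond between C5 and C6. C5 bears the nitro group and C6 bears one hydrogen. Each partner therefore has two distinct ends: a substituted nitrogen and a bare one, a nitro-bearing carbon and a hydrogen-bearing one.

That gives two ways to line them up, and two bonds form on each. The nitro-bearing carbon at terminal nitrogen path joins N9 to C6 and N2 to C5: `Fc1cccc([N:9]=[N+:1]=[N-:2])c1.O=[N+]([O-])[C:5]1=[CH:6]CCC1>>O=[N+]([O-])[C@@:5]12CCC[C@@H:6]1[N:9](c1cccc(F)c1)[N:1]=[N:2]2`. The nitro-bearing carbon at substituted nitrogen path joins N9 to C5 and N2 to C6: `Fc1cccc([N:9]=[N+:1]=[N-:2])c1.O=[N+]([O-])[C:5]1=[CH:6]CCC1>>O=[N+]([O-])[C@:5]12CCC[C@H:6]1[N:2]=[N:1][N:9]2c1cccc(F)c1`. On either path C5-C6 and N1-N9 each drop to a single bond. In both products N1 and N2 are drawn joined by a double bond, and C5 and C6 are drawn as stereocentres. The difference is which nitrogen ends up on the nitro-bearing carbon: N2 in one product, N9 in the other.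

Before any numbers, what would one guess from the structures? The forecaster mistook N2 for the nucleophilic end of the azide and N9 for the less nucleophilic one; in an azide the nucleophilic end is the substituted nitrogen, here N9. It reasoned that the nitro group would polarize the double bond and make C6 the electrophilic site. From its mistaken ranking of the azide's ends, the forecaster judged that the pairing of N9 with C6 and N2 with C5 would be an electronic mismatch. The forecaster expected that the nitro-bearing carbon at substituted nitrogen path would have the lower barrier.

Ground rule for every energy below: unless the sentence names something else, read every energy as electronic energy at ωB97M-V/def2-TZVP on geometries from B3LYP-D3(BJ)/def2-SVP in the gas phase and every barrier as measured from the separated molecules. On the barriers, the blind forecast that the nitro-bearing carbon at substituted nitrogen path would have the lower barrier does not hold: the barrier in electronic energy above the separated molecules at ωB97M-V/def2-TZVP//B3LYP-D3(BJ)/def2-SVP in the gas phase on the nitro-bearing carbon at terminal nitrogen path, 15.4 kcal/mol, and that on the nitro-bearing carbon at substituted nitrogen path, 15.4 kcal/mol, are about the same.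

Next, the transition states: what do the forming bonds look like there? For the bookkeeping on bond change, the bond orders are of Wiberg's kind, in the IAO basis, at B3LYP-D3(BJ)/def2-SVP.

Start with the path that joins N9 to C6 and N2 to C5. In the optimised structure, N2-C5 at the transition state of the nitro-bearing carbon at terminal nitrogen path, 2.19 Å, is longer than N9-C6, 2.12 Å. Read by bond order, N9-C6 and N2-C5 are about equally far along at the transition state of the nitro-bearing carbon at terminal nitrogen path.

Now the path that joins N9 to C5 and N2 to C6. In this structure, N2-C6 at the transition state of the nitro-bearing carbon at substituted nitrogen path, 2.03 Å, is shorter than N9-C5, 2.19 Å.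

With the two saddle points side by side, how evenly do the forming bonds move, and how far have they got? The synchronicity at the transition state of the nitro-bearing carbon at substituted nitrogen path, 0.81, is smaller than that at the transition state of the nitro-bearing carbon at terminal nitrogen path, 0.94. The mean share of their change in bond order that the two forming bonds have made at the transition state of the nitro-bearing carbon at terminal nitrogen path, 33%, and that at the transition state of the nitro-bearing carbon at substituted nitrogen path, 35%, are about the same. On position along the path, the transition state is early in both paths.

Back to the energies, with those geometries in mind. The barrier in electronic energy above the separated molecules at ωB97M-V/def2-TZVP//B3LYP-D3(BJ)/def2-SVP in the gas phase of the nitro-bearing carbon at substituted nitrogen path and that of the nitro-bearing carbon at terminal nitrogen path lie 0.0 kcal/mol apart, which counts as about the same. The nitro-bearing carbon at substituted nitrogen path and the nitro-bearing carbon at terminal nitrogen path lie too close to name a winner.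

The products are `O=[N+]([O-])[C@@:5]12CCC[C@@H:6]1[N:9](c1cccc(F)c1)[N:1]=[N:2]2` and `O=[N+]([O-])[C@:5]12CCC[C@H:6]1[N:2]=[N:1][N:9]2c1cccc(F)c1`, each with a new ring and a hydrogen left on C6. For this pair, the reaction energy in electronic energy between the separate, relaxed molecules of the two sides at ωB97M-V/def2-TZVP//B3LYP-D3(BJ)/def2-SVP in the gas phase on the nitro-bearing carbon at terminal nitrogen path, -33.5 kcal/mol, and that on the nitro-bearing carbon at substituted nitrogen path, -34.3 kcal/mol, are about the same.

One more pair of barriers for later reference. The terminal nitrogen path comes to a 9.7 kcal/mol barrier in electronic energy above the separated molecules at B3LYP-D3(BJ)/def2-SVP in the gas phase on the nitro-bearing carbon at terminal nitrogen path. The substituted nitrogen path has an 8.7 kcal/mol barrier in electronic energy above the separated molecules at B3LYP-D3(BJ)/def2-SVP in the gas phase on the nitro-bearing carbon at substituted nitrogen path.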